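The bonds to make and break stand in `C[C:5]#[C:1]C.Fc1ccccc1[S:2][OH:7]>>C/[CH:5]=[C:1](\C)[S@@:2](c1ccccc1F)=[O:7]`: C5-H7 and C1-S2 form, and O7-H7 breaks. The step drawn here, read from left to right, is a syn addition of a sulfenic acid to an alkyne over five centres, giving the vinyl sulfoxide. In the alkyne `C[C:5]#[C:1]C`, C1 and C5 share the triple bond and each carries a methyl group. The sulfenic acid `[OH:7][S:2]c1ccccc1F` has a sulfur, S2, with two neighbours: a benzene ring and O7. O7 carries H7, and the ring has a fluorine on the carbon next to the one bonded to S2. In the product `C/[CH:5]=[C:1](\C)[S@:2](=[O:7])c1ccccc1F`, C5-C1 is drawn as a double bond. C1 bears its methyl group and S2; C5 bears its methyl group and the former H7. S2 and H7 stand on the same side of that double bond, and the two methyl groups stand on the other. S2 now has three neighbours, the ring, C1 and O7, with O7 drawn doubly bonded to it and carrying no hydrogen. Electronic energies in the gas phase, barriers from the separated molecules; both levels on geometries from B3LYP-D3(BJ)/def2-SVP. At B3LYP-D3(BJ)/def2-SVP this step's barrier is 9.5 kcal/mol, at ωB97M-V/def2-TZVP 15.9 kcal/mol: a move by +6.4 kcal/mol. In its class 338 steps are computed alike, median move +6.1 kcal/mol; eight of ten moves range from +5.4 kcal/mol to +6.8 kcal/mol: this step lies inside that span. On a next step computed alike the B3LYP-D3(BJ)/def2-SVP barrier and the class's median together estimate the barrier that ωB97M-V/def2-TZVP would give, allowance 0.7 kcal/mol: in the class itself that held for eight of ten or more of the steps. Before anything is added, this step's two barriers stand 6.4 kcal/mol apart; the class's median added gives a sum of 15.6 kcal/mol, 0.3 kcal/mol away: within the allowance. The 338 steps counted include this step.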